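A: The bonds to reckon with stand in `O=[C:9]1[CH:5]=[C:2](Cl)[C@H:1]1c1cccnc1>>O=[C:9]=[CH:5]/[C:2](Cl)=[CH:1]/c1cccnc1`. C9-C1 breaks, and no new bond forms anywhere. C9-C5 rises to a double bond, C2-C1 rises to a double bond, and C5-C2 drops to a single bond.

B: So one bond breaks and three others change order. What does the starting ring look like?

A: The reactant `O=[C:9]1[CH:5]=[C:2](Cl)[C@H:1]1c1cccnc1` holds a four-membered ring of carbon atoms, in the sequence C9, C5, C2, C1. C9 carries the carbonyl oxygen, C5 a hydrogen, C2 the chlorine, and C1 a hydrogen and a pyridine ring.

B: Which ring bond goes, in plain words?

A: The one between the carbonyl carbon and the carbon bearing the pyridine ring. The four-membered ring is gone in the product, and its carbons remain as an open chain running C9, C5, C2, C1. The pyridine ring stays intact.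

B: What does C9 become?

A: In `O=[C:9]=[CH:5]/[C:2](Cl)=[CH:1]/c1cccnc1`, C9 has two neighbours, the oxygen and C5, with a double bond to each, so that end of the chain is a ketene.

B: And the chlorine?

A: It stays on C2, which now stands at one end of an alkene, with C1 at the other. C5 and C1 each keep their hydrogen. The single bond C5-C2 links the ketene to the alkene.

B: Reactant and product hold the same atoms, then?

A: Yes, this is an isomerisation of one molecule. C1 is a stereocentre as drawn in the reactant, and the product is drawn with a defined alkene geometry at C2-C1.

B: All four bond changes belong to the same step, from the closed ring to the open chain. How high is the saddle point between them?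

A: Each number in a solvent rests on single points at the gas-phase geometries, in electronic energy at B3LYP-D3(BJ)/def2-SVP, and is set against the gas phase; the barrier is counted from the minimum at the reactant end of the path; up to 0.5 kcal/mol counts as about the same. The ring opening has a barrier of 18.0 kcal/mol in the gas phase. For acetonitrile, the conductor-like model raises the barrier by 1.5 kcal/mol; SMD raises it by 1.9 kcal/mol. For toluene, the conductor-like model raises the barrier by 0.8 kcal/mol; SMD raises it by 1.3 kcal/mol. In the conductor-like model the barrier comes out 0.7 kcal/mol higher in acetonitrile than in toluene.

B: The charges are IAO charges. The labelled atoms are the ring carbons C9, C5, C2 and C1 as drawn, and at them C9-C1 breaks, C9-C5 rises to a double bond, C2-C1 rises to a double bond, and C5-C2 drops to a single bond.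

A: At the transition state the labelled atoms bear 0.17 e more charge, signs aside, than at the reactant end of the path. Take 100 steps computed alike whose labelled atoms bear over 0.10 e more charge, signs aside, at the transition state: acetonitrile in the conductor-like model lowers the barrier in 64 of them, leaves it about the same in 20 and raises it in 16; this step is among the 16 with the higher barrier; in SMD acetonitrile raises this step's barrier.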